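Which bonds have to be made and which broken in `[CH3:6][OH:5].C[C:4](Cc1ccccn1)=[O:7]>>[CH2:6]=[O:5].C[C@H:4](Cc1ccccn1)[OH:7]`? The step drawn here, read from left to right, is an uncatalysed transfer of two hydrogens from an alcohol to a carbonyl group. H6 leaves C6 for C4: H6-C6 breaks and H6-C4 forms. H5 leaves O5 for O7: O5-H5 breaks and H5-O7 forms. Who are the two partners? The alcohol is methanol, where C6 bears O5 and three hydrogens, H6 among them, and H5 sits on O5. The other molecule is a ketone. Its carbonyl carbon C4 is double-bonded to O7 and carries a methyl group and a methylene group. That methylene group joins C4 to a pyridine ring, a six-membered ring with one nitrogen, at the ring carbon next to the nitrogen. What becomes of the two carbon-oxygen bonds? C6-O5 rises to a double bond, and the product on that side is formaldehyde. C4-O7 drops to a single bond, and O7 ends as a hydroxyl oxygen. What do you find at C4 in the product? You find four different groups: methyl, the methylene group, H6 and O7, and the drawing gives that centre one defined configuration. The zero of every barrier is the separated molecules; no structure was relaxed in a solvent model: each such model acts on the gas-phase geometries as they are; the level is B3LYP-D3(BJ)/def2-SVP throughout, and the kind of energy is electronic. For this step the calculation gives a barrier of 22.3 kcal/mol in the gas phase and of 24.7 kcal/mol in a conductor-like polarizable continuum model of acetonitrile, a shift of +2.4 kcal/mol with the change of medium. Across the 249 steps counted in this class, the barrier shifts by a median of +2.4 kcal/mol, in eight of ten steps by +1.7 kcal/mol to +3.0 kcal/mol; this step is one of the counted; it lies within that span. Turning to a further step of this class, the class's rule gives that step's barrier in the conductor-like model of acetonitrile as the one in the gas phase plus 2.4 kcal/mol, in most cases within 0.7 kcal/mol, the span's greatest distance from the median; such a margin leaves the continuum model's own error aside. Put to this step, the rule gives 22.3 kcal/mol plus 2.4 kcal/mol, or 24.7 kcal/mol: to the tenth the barrier computed in the conductor-like model of acetonitrile; had nothing been added, 2.4 kcal/mol would lie between the two.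

How often such an estimate holds was counted on some computed cases of the class; for further cases it may hold less often.

With the geometries unchanged, a better level, ωB97M-V/def2-TZVP, gives this step a gas-phase barrier of 31.6 kcal/mol.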